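`[CH:8]#[N+:9][CH2-:4].C[N:7]=[CH2:1]>>C[N:7]1[CH2:4][N:9]=[CH:8][CH2:1]1`

`Fc1ccc([C:8]#[N+:9][CH2-:4])cc1.C[N:7]=[CH2:1]>>C[N:7]1[CH2:4][N:9]=[C:8](c2ccc(F)cc2)[CH2:1]1`

Taken from left to right as drawn, the one reaction is a 1,3-dipolar cycloaddition of a nitrile ylide to an imine and so is the other.

One group separates the two reactions: the hydrogen on C8 in the hydrogen member is a 4-fluorophenyl group in the 4-fluorophenyl member. Each left-hand side holds two separate molecules. One is the nitrile ylide, a chain of C8, N9 and C4, with a triple bond from C8 to N9, a formal positive charge on N9 and a formal negative charge on the methylene carbon C4. The other is the imine, identical in the two members, with a double bond between C1 and N7 and a methyl group on N7. Each right-hand side is one neutral molecule built around a five-membered ring with two nitrogens in it. The ring runs N7, C4, N9, C8, C1 and back to N7. The new bonds are C8-C1 and C4-N7. C1-N7 drops to a single bond. The carbon-nitrogen triple bond of the ylide is a double bond in the ring, and the two formal charges are gone. The changed group stands directly on C8, an atom whose bonds change, on both sides: at the end of the ylide chain on the left, and on the ring carbon double-bonded to N9 on the right. The fluorine of that group stands further off, para to the benzene ring carbon bonded to C8.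

At neither level is a structure relaxed again: reactants and products stand as optimised at B3LYP-D3(BJ)/def2-SVP; one definition serves both members: right-hand side less left-hand side, taken between the separate, relaxed molecules of the two sides; the reaction energies compared are electronic ones, for the gas phase; reaction energies are ranked with their signs, the more negative being the lower, and not ranked at 1.0 kcal/mol or less apart.

Taken at B3LYP/def2-SVP, the reaction energy is -58.0 kcal/mol in the hydrogen member's case and -58.5 kcal/mol in the 4-fluorophenyl member's; neither is named as the lower, since 0.5 kcal/mol is too close to call.

At B3LYP-D3(BJ)/def2-SVP, -62.7 kcal/mol is computed as the reaction energy of the hydrogen member, -64.6 kcal/mol as that of the 4-fluorophenyl member: a difference of 1.9 kcal/mol, and the 4-fluorophenyl member lies lower.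

The 4-fluorophenyl member's reaction energy less the hydrogen member's equals the energy of an exchange on paper, in which the 4-fluorophenyl member's reaction runs forwards and the hydrogen member's backwards.

The step from B3LYP/def2-SVP to B3LYP-D3(BJ)/def2-SVP changes the reaction energy of the hydrogen member by -4.7 kcal/mol and that of the 4-fluorophenyl member by -6.1 kcal/mol; the difference reads -0.5 kcal/mol at B3LYP/def2-SVP and -1.9 kcal/mol at B3LYP-D3(BJ)/def2-SVP and so changes by 1.4 kcal/mol.

For 41 pairs from 41 reactions of the class, signs aside, the median is 6.7 kcal/mol for a reaction energy's shift and 0.8 kcal/mol for a difference's change, and 1.5 kcal/mol bounds the change in eight pairs out of ten; ranking is possible at B3LYP/def2-SVP for 20 pairs: at B3LYP-D3(BJ)/def2-SVP the ranking comes out the same in 20, opposite in none, too close to call in none; this pair was itself counted.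

In the case of one more pair from this class, estimate the difference at B3LYP-D3(BJ)/def2-SVP by the one at B3LYP/def2-SVP; eight times out of ten the two lie within 1.5 kcal/mol; in 20 of the 20 ranked pairs the lower member stays the same; for a single reaction energy the median shift is 6.7 kcal/mol, two times the difference's 0.8 kcal/mol or more; agreement between the two settings is counted; the accuracy of either level is a separate matter.

In this pair the difference changes by 1.4 kcal/mol, within the rule's 1.5 kcal/mol; and a ranking is possible at B3LYP-D3(BJ)/def2-SVP (the 4-fluorophenyl member lower) but not at B3LYP/def2-SVP.

How often such an estimate holds was counted on some computed cases of the class; for further cases it may hold less often.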